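We begin with what holds still on both sides of this step: every bond, the chlorine-bearing quinoline, the amine nitrogen on that quinoline, the carbon bearing a methyl group next to that nitrogen, and both stereocentres. Start and end are drawn alike.

`C[C@H](Nc1ccnc2cc(Cl)ccc12)[CH2:6][N:1]1[CH2:2][C@@H:7]([CH3:3])[CH2:5][CH2:4][CH2:8]1`

The motion is a piperidine ring leaving its chair. We trace the moving atoms around the ring as C7-C2-N1-C8-C4-C5. Two groups hang from it: the methyl carbon C3 on C7, and the carbon C6 on N1, which tethers the ring to the rest of the molecule. C2 lies between the two substituted ring atoms, and C5 sits across the ring from N1.

OrbMol v2, a neural network potential, gave the geometries and energies. Now we put our questions on the board. Where do C3 and C6 stand at the start? What shape does the ring reach? What does N1 do along the way, and how deep does the pucker go?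

In the chair, C3 on C7 is equatorial and C6 on N1 is equatorial. From the chair the ring goes over to a twist-boat. At the top of the barrier the sum of the three bond angles at N1 comes to 337°; it is about 340° in the chair and about 340° in the twist-boat. The ring's puckering amplitude is 0.57 Å in the chair, 0.60 Å at the top of the barrier and 0.79 Å in the twist-boat.

The potential's training target was ωB97M-V/def2-TZVPD, which it reproduces approximately. Now we turn to the energies: how tall is the climb, and where does the ring land?

Barriers are measured from the first minimum and given as gas-phase electronic energy, unless said otherwise. The ring climbs an 11.1 kcal/mol barrier in electronic energy. Only one starting conformer was followed. Beside that value we write a barrier of 11.3 kcal/mol in free energy at 298 K, low modes after Grimme. The second minimum sits 6.2 kcal/mol above the first in electronic energy. In free energy at 298 K the end lies at 6.2 kcal/mol against the start. On the board we also note a return barrier of 4.9 kcal/mol in electronic energy. This is the first leg of a ring inversion; the way on to the other chair was not computed.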